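Question: for the step `CO[C:8]1=[C:7](OC)[C@H:1]([Si](C)(C)C)[C:9]1=O>>CO[C:8](/[C:7](OC)=[CH:1]\[Si](C)(C)C)=[C:9]=O`, how high is the barrier, how long is the breaking bond at the transition state, and what does that transition state look like?

The forecaster could see the drawn structures and the bonds that change; it could see no number of the calculation. The reactant is a four-membered ring that carries a carbonyl group, two methoxy groups and a trimethylsilyl group. C9 bears the carbonyl oxygen, C7 and C8 bear the methoxy groups and share the double bond, and C1 bears a hydrogen and the trimethylsilyl group. C9-C1 breaks. C9-C8 rises to a double bond, C7-C1 rises to a double bond, and C8-C7 drops to a single bond. The step drawn here, read from left to right, is an electrocyclic ring opening of a cyclobutenone to a vinylketene.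

The forecaster reasoned that opening the ring would provide the main driving force. It expected the two groups on C1 to twist in the same sense as C9-C1 lengthened. The forecaster inferred from the drawn product that the silyl group would rotate inward. It judged that this sense of rotation would be the harder one, and it thought that the silicon group would repay the cost only in part. The methoxy groups should leave C9-C1 unweakened and should help the later part of the path more than the early part. On this reasoning the barrier should sit somewhat above that of the simplest ring of this kind. At the transition state the forecaster pictured a stretched C9-C1 in a ring already twisted. It assumed that the reaction would be close to thermoneutral, and it concluded that the transition state would be central, roughly between the closed and open forms.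

Now the answer. Barriers are counted from the minimum at the reactant end of the path; unless something else is named they are given in free energy (harmonic, 1 M), in the gas phase, at ωB97M-V/def2-TZVP//B3LYP-D3(BJ)/def2-SVP. The path has a single stage, and its saddle point has a single imaginary frequency of 281i cm-1. The calculation gives a barrier of 26.4 kcal/mol in free energy (harmonic, 1 M) above the minimum at the reactant end of the path at ωB97M-V/def2-TZVP//B3LYP-D3(BJ)/def2-SVP in the gas phase. The blind forecast of 28.0 kcal/mol for the barrier in free energy (harmonic, 1 M) above the minimum at the reactant end of the path at ωB97M-V/def2-TZVP//B3LYP-D3(BJ)/def2-SVP in the gas phase lies 1.6 kcal/mol over the calculated value and counts as a hit. The step as drawn carries a reaction energy in free energy (harmonic, 1 M) between the minima at the two ends of the path at ωB97M-V/def2-TZVP//B3LYP-D3(BJ)/def2-SVP in the gas phase that comes to 17.6 kcal/mol. At this level and between these minima, the step is more uphill than the nearly thermoneutral reaction that the forecaster assumed.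

Next comes the breaking bond, with C9-C1 measuring 1.57 Å at the reactant end of the path. The optimised saddle point has C9-C1 measuring 2.29 Å at the transition state. For that distance, the forecast of 2.05 Å for C9-C1 is 0.24 Å shorter than the calculated value.

By bond order is meant the Wiberg bond order in the IAO basis, by charge the IAO charge, at B3LYP-D3(BJ)/def2-SVP. At one end of the breaking bond the calculation has C9 with a charge of 0.34 e at the reactant end of the path and C9 with a charge of 0.35 e at the transition state. At the other end stand C1 with a charge of -0.43 e at the reactant end of the path and C1 with a charge of -0.53 e at the transition state.

How far have the bonds come? C9-C1 has covered 69% of the way to its product bond order. The computed structure has a C9-C1 bond order of 0.32 and a C8-C7 bond order of 1.20. Beside these stand a C9-C8 bond order of 1.37 and a C7-C1 bond order of 1.36. On the character of the saddle point, the blind forecast that the transition state would be central does not hold: this is a late transition state.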